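`CS[C:11]1=[C:5](C)[C@H:9]2[O:2][C:1](=O)[C@:4]1(C(F)(F)F)[CH:10]=[CH:8]2`

I start with the drawn reactant. C4 carries the trifluoromethyl group and is bonded to the carbonyl carbon C1. C9 carries one hydrogen and the oxygen O2. C11, a neighbour of C4, carries the methylthio group. C5, a neighbour of C9, carries the methyl group and is double-bonded to C11. The six-membered ring holds C4, C11, C5, C9, C8 and C10. C1 and O2 span that ring as a lactone bridge.

I write the step down: `CS[C:11]1=[C:5](C)[C@H:9]2[O:2][C:1](=O)[C@:4]1(C(F)(F)F)[CH:10]=[CH:8]2>>O=[C:1]=[O:2].CS[c:11]1[c:4](C(F)(F)F)[cH:10][cH:8][cH:9][c:5]1C`. Two bonds must break: C4-C1 and C9-O2. Carbon dioxide leaves, and the six-membered ring remains as a benzene ring.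

The step drawn here, read from left to right, is a retro-Diels-Alder loss of carbon dioxide from the bicyclic adduct of a 2-pyrone and an alkyne.

What could one foresee from this? The forecaster reasoned that a new benzene ring and a very stable small molecule should make the step strongly downhill. The forecaster thought that the incipient benzene ring should stabilise the transition state. It argued that the methylthio group should help as well.

Now I need a number, and I fix the convention. Unless something else is named, an energy here is an electronic energy at ωB97M-V/def2-TZVP on geometries from B3LYP-D3(BJ)/def2-SVP in the gas phase, and a barrier is counted from the reactant at its lowest located minimum.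

How high is the saddle point? The calculation gives a barrier in electronic energy above the reactant at its lowest located minimum at ωB97M-V/def2-TZVP//B3LYP-D3(BJ)/def2-SVP in the gas phase that comes to 21.5 kcal/mol. I settle the forecast for this quantity at once. The blind forecast of 28.0 kcal/mol for the barrier in electronic energy above the reactant at its lowest located minimum at ωB97M-V/def2-TZVP//B3LYP-D3(BJ)/def2-SVP in the gas phase lies 6.5 kcal/mol over the calculated value.

That is the bare electronic count. I go on to the other kinds of energy, one at a time. Adding the zero-point term, I get a barrier in electronic energy with zero-point energy above the reactant at its lowest located minimum at ωB97M-V/def2-TZVP//B3LYP-D3(BJ)/def2-SVP in the gas phase that comes to 19.7 kcal/mol.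

The enthalpy of activation is the heat content of the saddle point minus that of the reactant, with vibrational and thermal energy included. I write down a barrier in enthalpy above the reactant at its lowest located minimum at ωB97M-V/def2-TZVP//B3LYP-D3(BJ)/def2-SVP in the gas phase that comes to 19.9 kcal/mol.

Free energy comes next, and I have a barrier in free energy (harmonic, 1 atm) above the reactant at its lowest located minimum at ωB97M-V/def2-TZVP//B3LYP-D3(BJ)/def2-SVP in the gas phase that comes to 19.4 kcal/mol. The low modes get their own treatment, which leaves a barrier in free energy (low modes after Grimme, 1 atm) above the reactant at its lowest located minimum at ωB97M-V/def2-TZVP//B3LYP-D3(BJ)/def2-SVP in the gas phase that comes to 19.5 kcal/mol.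

Now the standard state. I take a barrier in free energy (harmonic, 1 M) above the reactant at its lowest located minimum at ωB97M-V/def2-TZVP//B3LYP-D3(BJ)/def2-SVP in the gas phase that comes to 19.4 kcal/mol. With the low-mode treatment I take a barrier in free energy (low modes after Grimme, 1 M) above the reactant at its lowest located minimum at ωB97M-V/def2-TZVP//B3LYP-D3(BJ)/def2-SVP in the gas phase that comes to 19.5 kcal/mol.

From where do I count? I try the other start of the count and find a barrier in electronic energy above the minimum at the reactant end of the path at ωB97M-V/def2-TZVP//B3LYP-D3(BJ)/def2-SVP in the gas phase that comes to 21.5 kcal/mol.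

Where does the step lead? I find a -46.1 kcal/mol reaction energy in electronic energy between the minima at the two ends of the path at ωB97M-V/def2-TZVP//B3LYP-D3(BJ)/def2-SVP in the gas phase. I also note a -51.2 kcal/mol reaction energy in electronic energy between the minima at the two ends of the path at B3LYP-D3(BJ)/def2-SVP in the gas phase. The calculation has a -42.3 kcal/mol reaction energy in electronic energy between the separate, relaxed molecules of the two sides at ωB97M-V/def2-TZVP//B3LYP-D3(BJ)/def2-SVP in the gas phase.

The blind forecast of -45.0 kcal/mol for the reaction energy in electronic energy between the separate, relaxed molecules of the two sides at ωB97M-V/def2-TZVP//B3LYP-D3(BJ)/def2-SVP in the gas phase lies 2.7 kcal/mol under the calculated value.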